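`C[N:7]=[N+:5]=[N-:8].C/[CH:3]=[CH:4]/C=O>>C[N:7]1[N:5]=[N:8][C@H:4](C=O)[C@H:3]1C`

`C[Si](C)(C)[N:7]=[N+:5]=[N-:8].C/[CH:3]=[CH:4]/C=O>>C[Si](C)(C)[N:7]1[N:5]=[N:8][C@H:4](C=O)[C@H:3]1C`

One class holds both reactions shown: taken from left to right as drawn, either one is a 1,3-dipolar cycloaddition of an azide to an alkene.

Both the methyl member and the trimethylsilyl member take the same alkene partner, an unsaturated aldehyde with a methyl group on C3 and the aldehyde group on C4. In both, the other partner is an azide, a chain of three nitrogens, N7, N5 and N8, with a formal positive charge on N5 and a formal negative charge on N8. These two separate molecules stand on the left-hand side of each reaction. The right-hand side holds one molecule with a ring of five atoms: N7, N5, N8, C4 and C3. It has two bonds that the left-hand side lacks, N7-C3 and N8-C4. No pair of atoms is parted in the drawing: C3-C4 drops to a single bond, and N7-N5 drops to a single bond. The formal charges on N5 and N8 are gone. The one group that changes is the substituent on N7: a methyl group in the methyl member, a trimethylsilyl group, joined through its silicon, in the trimethylsilyl member. On the left-hand side it sits directly on N7, an atom whose bonds change, at the end of the azide chain. On the right-hand side it sits on N7 as well, now a ring nitrogen bonded to N5 and C3.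

Which member has the lower, that is the more negative, reaction energy is said only for differences above 1.0 kcal/mol; the structures of reactants and products were optimised once, at B3LYP-D3(BJ)/def2-SVP, and both levels use them; gas phase and electronic energy are common to the four reaction energies; either member's reaction energy is a difference between the separate, relaxed molecules of the two sides: right-hand side less left-hand side.

The methyl member has a reaction energy of -24.5 kcal/mol at M06-2X/def2-TZVP, the trimethylsilyl member one of -16.9 kcal/mol; the two differ by 7.6 kcal/mol, with the methyl member the lower.

The methyl member's reaction energy at ωB97M-V/def2-TZVP amounts to -27.9 kcal/mol, the trimethylsilyl member's to -20.6 kcal/mol; the two differ by 7.3 kcal/mol, with the methyl member the lower.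

The difference, the trimethylsilyl member's reaction energy less the methyl member's, is itself a reaction energy: that of a formal exchange, the trimethylsilyl member's reaction run forwards and the methyl member's run backwards.

Between M06-2X/def2-TZVP and ωB97M-V/def2-TZVP the shifts in reaction energy are -3.4 kcal/mol for the methyl member, -3.7 kcal/mol for the trimethylsilyl member: the difference goes from +7.6 kcal/mol to +7.3 kcal/mol, a change of 0.3 kcal/mol.

The count for this class covers 490 pairs built from 505 reactions: by size, reaction energies shift by 3.4 kcal/mol in the median and differences change by 0.2 kcal/mol; eight in ten differences change by no more than 0.4 kcal/mol; for the 333 pairs that can be ranked at M06-2X/def2-TZVP, the ranking at ωB97M-V/def2-TZVP is the same in 317, reversed in none and too close to call in 16; this pair is part of that count.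

For a pair of the class that was not counted, the difference at M06-2X/def2-TZVP is kept as the estimate at ωB97M-V/def2-TZVP, with 0.4 kcal/mol either way covering eight cases out of ten; the ranking is kept in 317 of 333 ranked pairs; single reaction energies are shifted at least twice as much, 3.4 kcal/mol against 0.2 kcal/mol in the median; whether either level is right in itself, these counts do not say.

This pair: a change of 0.3 kcal/mol in the difference, within the 0.4 kcal/mol that covers eight pairs in ten; and the methyl member keeps the lower reaction energy from M06-2X/def2-TZVP to ωB97M-V/def2-TZVP.

How often such an estimate holds was counted on some computed cases of the class; for further cases it may hold less often.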